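The bonds to be made and broken carry their atom labels in the reaction as drawn: `CC(=O)OC[C:1]1=[CH:7][CH2:6][CH2:9][CH:3]=[C:11]1C.[CH:10]#[CH:4]>>CC(=O)OC[c:1]1[cH:7][cH:6][cH:9][cH:3][c:11]1C.[CH2:10]=[CH2:4]`. As drawn, from left to right, this step is a transfer of two hydrogens from a cyclohexadiene to an alkyne, drawn as one step.

H6-C10 and H9-C4 are the two new bonds, and H6-C6 and C9-H9 are the two that are lost. H6 passes from C6 to C10, and H9 passes from C9 to C4. The larger reactant is built on a six-membered carbon ring with two substituents. C1 bears an acetoxymethyl group, C11 bears a methyl group, and these two carbons are ring neighbours. The ring double bonds are C1-C7 and C3-C11. C6 and C9 are neighbouring ring methylene carbons, each holding two hydrogens, of which one is transferred. The other reactant is ethyne, in which a triple bond joins C10 and C4 and each carbon holds one hydrogen. On the product side, the ring has become the benzene ring of ortho-methylbenzyl acetate, and C6 and C9 hold one hydrogen each. C6-C9 gains double-bond character, as do C6-C7, C9-C3 and C11-C1, while C1-C7 and C3-C11 become bonds of the benzene ring. The second product is ethene, with C10-C4 as its double bond and two hydrogens on each carbon.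

A reaction energy is the difference between the separate, relaxed molecules of the two sides; the comparison is of electronic energies in the gas phase; one set of geometries, optimised at B3LYP-D3(BJ)/def2-SVP, serves both levels. This step's reaction energy reads -54.9 kcal/mol at B3LYP-D3(BJ)/def2-SVP and -49.5 kcal/mol at ωB97M-V/def2-TZVP; the shift is +5.4 kcal/mol. Within the class, over 46 counted steps, the median shift is +4.2 kcal/mol, with eight of ten between +3.3 kcal/mol and +5.3 kcal/mol; among those counted, this step lies over that span. With a further step of this class in hand, the class's rule gives that step's reaction energy at ωB97M-V/def2-TZVP as the one at B3LYP-D3(BJ)/def2-SVP plus 4.2 kcal/mol, with a margin of 1.1 kcal/mol, as far as that span reaches from the median; what the margin covers is the shift's spread among the counted steps, not the error of either level. On this step: -54.9 kcal/mol plus 4.2 kcal/mol gives -50.7 kcal/mol; the calculation at ωB97M-V/def2-TZVP has -49.5 kcal/mol, a gap of 1.2 kcal/mol, outside the margin; without the median shift the two values lie 5.4 kcal/mol apart.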